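Look first at what sits on the reacting atoms. In `Br[C:7](=[CH2:1])[CH:4]=[O:2]`, C7 carries a bromine atom and two carbon neighbours: the methylene end C1, joined to it by a double bond, and the aldehyde carbon C4, joined to it by a single bond. C4 holds one hydrogen and a double bond to O2. So you have a chain of four atoms, C1, C7, C4 and O2, with a double bond at each end and a single bond in the middle. Now the partner, `C1C[CH:6]=[CH:9]O1`. It is a ring of five atoms with one oxygen in it and one double bond, C6-C9. What sits on C9? The ring oxygen, directly. What sits on C6? A ring methylene group. Each of these two carbons also holds one hydrogen.

Here is the whole reaction as drawn: `Br[C:7](=[CH2:1])[CH:4]=[O:2].C1C[CH:6]=[CH:9]O1>>Br[C:7]1=[CH:4][O:2][C@H:9]2OCC[C@H:6]2[CH2:1]1`. What has to happen to get from left to right? Read the product. C1 has a bond to C6, and O2 has a bond to C9, so two bonds form: C1-C6 and O2-C9. The chain changes as well. C7-C4 rises to a double bond. C1-C7 drops to a single bond, and so does C4-O2. C6-C9 drops to a single bond too. The bromine stays on C7, which now carries a double bond to C4.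

What ring results? Count C1, C7, C4, O2, C9 and C6: six atoms, fused to the five-membered ring through C6-C9. C9 bears two oxygens, O2 and the oxygen of the five-membered ring, and you will see C6 and C9 drawn as stereocentres.

All of this is one step through one saddle point. At that saddle point the reacting atoms form a ring of six atoms, and the shape is endo. How high is the barrier to this step?

No structure was relaxed in a solvent: each number there rests on single points at the gas-phase geometries and is set against the gas phase; energies are electronic, at B3LYP-D3(BJ)/def2-SVP, the barrier counted from the complex of the two partners; 0.5 kcal/mol or less counts as about the same. The calculation gives a barrier of 14.4 kcal/mol in the gas phase. For acetonitrile, the conductor-like model lowers the barrier by 2.6 kcal/mol; SMD lowers it by 2.5 kcal/mol. For toluene, the conductor-like model lowers the barrier by 1.3 kcal/mol; SMD lowers it by 1.0 kcal/mol. In the conductor-like model the barrier comes out 1.3 kcal/mol lower in acetonitrile than in toluene. The charges are IAO charges. The labelled atoms are, as drawn, C1, C7, C4 and O2 of `[CH2:1]=[C:7](Br)[CH:4]=[O:2]` and C6 and C9 of `[CH:6]1=[CH:9]OCC1`: C1-C6 and O2-C9 form, C7-C4 rises to a double bond, and C1-C7, C4-O2 and C6-C9 each drop to a single bond. Signs aside, the labelled atoms bear 0.12 e more charge at the transition state than at the reactant end of the path. Take the 2,962 steps computed alike whose labelled atoms bear over 0.10 e more charge, signs aside, at the transition state: in every 100 of them acetonitrile in the conductor-like model lowers the barrier in 71, leaves it about the same in 20 and raises it in 9; this step is among the 71 with the lower barrier; in SMD acetonitrile lowers this step's barrier.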